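As drawn, the reactant `CC1O[CH:5]([OH:2])[CH2:6]O[C:7]1=[O:3]` is a six-membered ring holding two oxygen atoms. C5 carries one hydrogen, the hydroxyl oxygen O2 with its proton H2, one of the ring oxygens and the methylene carbon C6. C6 is joined through the other ring oxygen to C7, and C7 bears the doubly bonded oxygen O3 and the carbon that carries the methyl group. The labelled reaction is `CC1O[CH:5]([OH:2])[CH2:6]O[C:7]1=[O:3]>>CC(O[CH:5]=[O:2])[C:7]1([OH:3])O[CH2:6]1`. Read against the product `CC(O[CH:5]=[O:2])[C:7]1([OH:3])[CH2:6]O1`, two bonds break and two bonds form. C5-C6 breaks and O2-H2 breaks. C6-C7 forms and O3-H2 forms. In the drawing C5-O2 rises to a double bond, and C7-O3 drops to a single bond. The oxygen that already linked C6 and C7 then completes a three-membered ring, while C5 is left as the carbon of a formate ester. At the transition state the reacting atoms form a ring of six atoms.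

From the structures alone, the forecaster reasoned that loss of the proton from O2 would push the cleavage of C5-C6. It pictured the electrons of that bond passing to C6, which should then attack C7 while O3 takes up the proton. The forecaster argued that the motions could not be well synchronised, since the breaking and the forming bond share C6 but have different partners across the ring. It expected C5-C6 to change before C6-C7, and it expected a path in two stages over one saddle point. The forecaster thought that a neutral molecule with no catalyst, a long jump of the proton and a three-membered ring in the product should mean a very demanding climb. It judged that the transition state should be late, because the small ring would form only as the ring contracts.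

Two conventions come before the path itself: energies are given in electronic energy at B3LYP-D3(BJ)/def2-SVP in the gas phase, unless something else is named, and a barrier is counted from the minimum at the reactant end of the path, and the bond orders are of Wiberg's kind, in the IAO basis. At the reactant end of the stretch the things to look at are the distance across the ring from C6 to C7 and the position of H2 between its two oxygens: at 2% of the stretch of the path in which the bonds change the electronic energy at B3LYP-D3(BJ)/def2-SVP in the gas phase is 26.6 kcal/mol above the minimum at the reactant end of the path, with C6-C7 at 2.13 Å (bond order 0.04), O3-H2 at 1.86 Å (0.05), C5-C6 at 1.61 Å (0.93), O2-H2 at 0.97 Å (0.81). The next question is where the top of the path lies, and the transition state lies at 68% of the stretch of the path in which the bonds change. The climb to it amounts to a barrier of 67.0 kcal/mol in electronic energy above the minimum at the reactant end of the path at B3LYP-D3(BJ)/def2-SVP in the gas phase. A single-point energy on the same geometry yields a barrier of 69.7 kcal/mol in electronic energy above the minimum at the reactant end of the path at ωB97M-V/def2-TZVP//B3LYP-D3(BJ)/def2-SVP in the gas phase. As to the height, the blind forecast of 58.0 kcal/mol for the barrier in electronic energy above the minimum at the reactant end of the path at B3LYP-D3(BJ)/def2-SVP in the gas phase was 9.0 kcal/mol too low. On the character of the saddle point, the blind forecast that the transition state would be late does not hold: judged by how far the bond changes have come, the transition state is central.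

How do the four bonds share out the stretch? For the carbon skeleton, C5-C6 reaches half of its change at 60% of the stretch of the path in which the bonds change, and C6-C7 reaches half of its change at 66% of that stretch. Regarding the sequence of these two bonds: the blind forecast that C5-C6 would change before C6-C7 along the path has the numbers leaning in its favour: they put C5-C6 ahead, though not by enough on every measure for a firm call. For the proton, O2-H2 reaches half of its change at 71% of the stretch of the path in which the bonds change, and O3-H2 reaches half of its change at 71% of that stretch. The blind forecast that the path would run in two stages does not hold: the path has a single stage. What remains is to inspect the same four distances at the product end, where the three-membered ring and the new hydroxyl group are to be looked for: at 98% of the stretch of the path in which the bonds change the electronic energy at B3LYP-D3(BJ)/def2-SVP in the gas phase is 43.6 kcal/mol above the minimum at the reactant end of the path, with C6-C7 at 1.52 Å (bond order 0.89), O3-H2 at 0.98 Å (0.74), C5-C6 at 2.40 Å (0.05), O2-H2 at 1.63 Å (0.12).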